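What exactly changes in this molecule, bond by bond, and what is attached at the atoms that react?

Start with the groups drawn on and next to the reacting atoms in `CN(C)C(=O)C[C:1](=[O:5])[CH2:7][SiH3:3]>>CN(C)C(=O)C[C:1]([O:5][SiH3:3])=[CH2:7]`. The step drawn here, read from left to right, is a 1,3-shift of a silyl group from carbon to oxygen.

On the left stands a ketone whose carbonyl carbon is C1, double-bonded to O5. C1 has two carbon neighbours. One is a methylene carbon that leads on to the carbonyl of a dimethylamide group. The other is C7, a methylene carbon that carries the silyl group through Si3, and Si3 bears three hydrogens. Along the drawn bonds of this molecule, the four reacting atoms run in the order Si3, C7, C1, O5, with Si3 and O5 at the two ends. On the right stands a silyl enol ether. Its O5 lies between C1 and Si3, and C7 is a terminal methylene end with only two hydrogens beyond its bond to C1. The new bond on the product side is Si3-O5. The bond that is gone is Si3-C7. C7-C1 rises to a double bond, and C1-O5 drops to a single bond.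

The two levels differ in how the energy is computed, not in the structures: the geometries are those of B3LYP-D3(BJ)/def2-SVP; a reaction energy is the difference between the reactant and the product, each at its lowest located minimum; electronic energies in the gas phase are used throughout. At B3LYP-D3(BJ)/def2-SVP this step's reaction energy is -3.4 kcal/mol; at B3LYP-D3(BJ)/def2-TZVP it is -5.7 kcal/mol; that is a shift of -2.3 kcal/mol. For this class (203 counted steps), the shift has its median at -2.5 kcal/mol; -3.3 kcal/mol to -1.8 kcal/mol holds eight of ten; among those counted, this step lies inside that span. With a further step of this class in hand, the estimate of the reaction energy at B3LYP-D3(BJ)/def2-TZVP is the value at B3LYP-D3(BJ)/def2-SVP less 2.5 kcal/mol, allowing 0.8 kcal/mol, as far as that span reaches from the median; such a margin covers the move from one level to the other and says nothing of the error left at the second. Worked on this step, -3.4 kcal/mol less 2.5 kcal/mol makes -5.9 kcal/mol, where B3LYP-D3(BJ)/def2-TZVP gives -5.7 kcal/mol, 0.2 kcal/mol away, inside the margin; if the 2.5 kcal/mol is left out, the gap comes to 2.3 kcal/mol.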